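What happens at the labelled atoms of this molecule when it gives off nitrogen?

Start with the groups as they are drawn, on the left of this scheme: `C[C@H:2](c1ccco1)[C:8](=O)[CH:9]=[N+:6]=[N-:5]>>C[C@H:2](c1ccco1)[CH:9]=[C:8]=O.[N:6]#[N:5]`.

The step drawn here, read from left to right, is a Wolff rearrangement.

C2 bears a methyl group, a hydrogen and a furan ring, and its fourth bond goes to C8. The furan is a five-membered ring with one oxygen, and it is joined to C2 through the ring carbon next to that oxygen. C8 is a carbonyl carbon: it holds a doubly bonded oxygen, and its two remaining bonds go to C2 and C9. C9 bears one hydrogen and the diazo group, to which it is doubly bonded through N6. N6 carries a formal positive charge, and the terminal atom N5 carries a formal negative charge. So the labelled atoms form one chain, running C2, C8, C9, N6, N5, and C2 is the one stereocentre of the molecule.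

Now take the changes one bond at a time. C9-N6 breaks, and N6 and N5 leave as a free nitrogen molecule, in which N6-N5 is a triple bond. C2-C8 breaks and C2-C9 forms, so C2, with its methyl group, its hydrogen and its furan ring, now stands on C9. C8-C9 rises to a double bond, and that gives a ketene: C8 now holds two double bonds, one to its oxygen and one to C9, and C9 bears its hydrogen and C2. The stereo mark at C2 is drawn the same on both sides, with C9 in the place of C8.

Counted from the reactant at its lowest located minimum; in this class one molecule passes through the saddle point; all at B3LYP-D3(BJ)/def2-SVP in the gas phase, the geometries and harmonic frequencies too.

Added here is the change in zero-point energy, the energy that a molecule's vibrations keep even at absolute zero.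

A correction of -3.3 kcal/mol leads from 43.0 kcal/mol in electronic energy to 39.7 kcal/mol with zero-point energy.

In the 104 reactions counted for this class the median correction is -3.6 kcal/mol, four in five from -3.9 kcal/mol to -3.3 kcal/mol.

Among these reactions a correction of -3.6 kcal/mol brought the electronic barrier to the one with zero-point energy, within a margin of 0.3 kcal/mol, in at least four cases in five.

Here: 39.4 kcal/mol with the median correction, 39.7 kcal/mol by the calculation: 0.3 kcal/mol apart, inside the margin. With the geometries unchanged, a better level, ωB97M-V/def2-TZVP, gives this step an electronic barrier of 35.1 kcal/mol.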